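`C[Se@:1](=[O:8])[C@:3](C)(c1ccc([N+](=O)[O-])cc1)[CH3:9]`

The ring of atoms in which the bonds change has five members, Se1, O8, H9, C9 and C3, in the step `C[Se@:1](=[O:8])[C@:3](C)(c1ccc([N+](=O)[O-])cc1)[CH3:9]>>C[Se:1][OH:8].C[C:3](c1ccc([N+](=O)[O-])cc1)=[CH2:9]`.

The step drawn here, read from left to right, is a selenoxide syn elimination.

What stands on the left? One molecule. Its selenium atom Se1 carries a methyl group, a double bond to the oxygen O8 and a single bond to the carbon C3. C3 is a carbon without hydrogen: it bears two methyl groups and a benzene ring, and the ring has a nitro group para to C3. C9 is the carbon of one of these two methyl groups, and H9 is one of its three hydrogens.

What stands on the right? Two molecules. One holds Se1, still with its methyl group, and has O8 as a hydroxyl oxygen. The other is an alkene whose methylene end is C9 and which contains the benzene ring.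

Which bonds are new on the product side, and which are gone? H9-O8 is the new bond, and it makes O8 the hydroxyl oxygen. H9-C9 is gone, which leaves C9 with two hydrogens. C3-Se1 is gone as well, and it was the link between the two parts of the reactant.

Which bonds differ in how they are drawn? C9-C3 rises to a double bond. Se1-O8 drops to a single bond.

In this class one molecule becomes two; for both reaction energies the reactant side's energy is taken off the product side's: a difference between the separate, relaxed molecules of the two sides; everything here is at B3LYP-D3(BJ)/def2-SVP in the gas phase, the geometries and harmonic frequencies too. The correction of this step is -1.7 kcal/mol: its reaction energy is 2.4 kcal/mol in electronic energy and 0.7 kcal/mol with zero-point energy. Zero-point energy is what vibrations hold even at absolute zero; where one molecule splits, some of its vibrations turn into translation and rotation of the two parts, which takes from the product side's zero-point energy. Across all classes, over 8,144 computed steps in which one molecule becomes two (none larger than 24 non-hydrogen atoms), the median of the corrections is -3.8 kcal/mol and four in five fall between -5.0 kcal/mol and -2.4 kcal/mol; for any such step of a class not counted here: take 3.8 kcal/mol off its electronic reaction energy; margin 1.4 kcal/mol. In this one class 106 steps are counted: median correction -2.3 kcal/mol, four fifths of them between -2.7 kcal/mol and -1.9 kcal/mol; this step's own correction lies over that range. To estimate the reaction energy with zero-point energy of a further step of this class, take 2.3 kcal/mol off its electronic reaction energy and allow 0.4 kcal/mol (how far that range reaches from its median); both margins are on the correction between the two kinds of energy, neither on the level's own error. For this step the coarser estimate is -1.4 kcal/mol, the computed value 0.7 kcal/mol: 2.1 kcal/mol away, outside the coarser rule's margin of 1.4 kcal/mol. By the class's median, 2.4 kcal/mol less 2.3 kcal/mol, the estimate for this step is 0.1 kcal/mol: a gap of 0.6 kcal/mol to the computed 0.7 kcal/mol, outside the class's margin of 0.4 kcal/mol; here the class's rule comes nearer.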